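How far along its path does the saddle point of this step lie, and where does that stand among the steps of its class?

In the reaction as drawn, `FC(F)[C:7]1=[CH:9][C@H:8]([SiH3:3])[CH:5]=[CH:6]1>>FC(F)[C:7]1=[CH:6][C@@H:5]([SiH3:3])[CH:8]=[CH:9]1`, the silyl group, with its silicon labelled Si3, sits on C8 of the reactant, and C8 carries one hydrogen besides. C5, the neighbour of C8 on one side, carries one hydrogen and is double-bonded to C6. C9, the neighbour of C8 on the other side, carries one hydrogen and is double-bonded to C7. The only substituent apart from the silyl group is a difluoromethyl group, which sits on C7. C7 is two ring bonds away from C5 and two ring bonds away from C8.

The step drawn here, read from left to right, is a [1,5]-sigmatropic shift of a silyl group around a cyclopentadiene ring.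

The reactant has a five-membered carbon ring, with the atoms in the order C8, C5, C6, C7, C9, and its two ring double bonds are C5-C6 and C7-C9. C8 is the one ring carbon with four single bonds, and it is a stereocentre. In the product the ring is still there, C5 is the ring carbon that carries silicon and a hydrogen, and the ring double bonds are C6-C7 and C8-C9.

One bond forms, Si3-C5, and one bond breaks, Si3-C8. C5 and C8 are neighbours in the ring, so silicon passes between two adjacent ring carbons. Four ring bonds also change their order: C8-C9 rises to a double bond, C6-C7 rises to a double bond, C5-C6 drops to a single bond, and C7-C9 drops to a single bond.

The hydrogen on C8 stays on C8, and the hydrogen on C5 stays on C5. C6 and C9 each keep their hydrogen, and the difluoromethyl group stays on C7. In the reactant C7 is double-bonded to C9, a neighbour of the carbon that bears silicon. In the product C7 is double-bonded to C6, again a neighbour of the carbon that bears silicon. So both sides have one constitution, and the two drawn molecules are mirror images, opposite in handedness at the carbon that bears silicon.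

A bond's progress is the share made of its change in Wiberg bond order from end to end of the path; the energies, electronic, in the gas phase, at B3LYP-D3(BJ)/def2-SVP, count from the minimum at the reactant end of the path. The step has a barrier of 14.0 kcal/mol and a reaction energy of 0.0 kcal/mol. The saddle point in numbers: Si3-C5 2.16 Å (bond order 0.42) and Si3-C8 2.16 Å (bond order 0.42). On the mean the two forming and breaking bonds have come 50% of their way at the saddle point; the 152 steps of its class computed alike show a median of 51%, eight of ten between 49% and 54%: this step lies at the lower edge of that span, within a point of its end. Halved at the median of their reaction energies, +1.4 kcal/mol, these steps show a median of 50% at the saddle points of the half with the lower reaction energies and of 52% in the other half: in this class the bonds have come less far at the saddle points of the steps with the lower reaction energies; this step is of the half with the lower reaction energies. Three classes computed alike, in the order of their median reaction energies, each with that median and with the median of how far the bonds have come at its saddle points: a 1,3-dipolar cycloaddition of an azide to an alkyne, 145 steps: -66.6 kcal/mol, 22%; a [2+2] cycloaddition of a ketene with a carbonyl compound to a beta-lactone, 342 steps: -30.7 kcal/mol, 34%; this step's class, 152 steps: +1.4 kcal/mol, 51%. On a next step of this step's class allow for 3 points to either side of the class's median: eight of ten or more of its steps lie within that; less far the lower that next step's reaction energy.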